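`[OH-:3].C#C[CH2:1][N+:4](C)(C)C`

Start with the carbon under attack. C1 is a methylene group with two neighbours besides its hydrogens. On one side stands the carbon-carbon triple bond, at the end of the chain. On the other stands N4, which carries three methyl groups and a formal positive charge. The other partner is a single oxygen, O3, with one hydrogen and a formal negative charge. Drawn out, the reaction is `[OH-:3].C#C[CH2:1][N+:4](C)(C)C>>C#C[CH2:1][OH:3].C[N:4](C)C`. Reading across the arrow, O3-C1 forms and C1-N4 breaks, while the triple bond stays as it is. Both formal charges are gone from the products, a neutral alcohol and a neutral amine. As drawn, from left to right, this step is a bimolecular nucleophilic substitution at an onium salt by an anion.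

Anyone planning this step wants one number: how high is the barrier? Behind that stand two further questions. Which number is meant, when one and the same saddle point can be quoted in several ways? And how far does the figure move when only the method for the energy changes and the structures stay put?

To fix the terms, unless something else is named, barriers are counted from the separated molecules and given in electronic energy, in a conductor-like polarizable continuum model of acetonitrile, at ωB97M-V/def2-TZVP//B3LYP-D3(BJ)/ma-def2-SVP (with p functions on hydrogen); the geometries were optimised in that medium too. On that footing, the step faces a barrier of 12.1 kcal/mol above the separated molecules, in electronic energy at ωB97M-V/def2-TZVP//B3LYP-D3(BJ)/ma-def2-SVP (with p functions on hydrogen) in a conductor-like polarizable continuum model of acetonitrile.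

Now the method for the energy changes, and the structures stay as they are. The barrier in electronic energy above the separated molecules in a conductor-like polarizable continuum model of acetonitrile, always with the saddle point and the minima on both sides as optimised at B3LYP-D3(BJ)/ma-def2-SVP (with p functions on hydrogen), comes to 14.4 kcal/mol at B3LYP-D3(BJ)/ma-def2-SVP (with p functions on hydrogen), 7.1 kcal/mol at B3LYP-D3(BJ)/def2-TZVP, 14.4 kcal/mol at M06-2X/def2-TZVP, 13.8 kcal/mol at ωB97X-D/def2-TZVP and 12.1 kcal/mol at ωB97M-V/def2-TZVP.

That leaves the question of where the step leads. The step has a -14.8 kcal/mol reaction energy between the minima at the two ends of the path, in electronic energy at B3LYP-D3(BJ)/ma-def2-SVP (with p functions on hydrogen) in a conductor-like polarizable continuum model of acetonitrile. The path ends with a -19.6 kcal/mol reaction energy between the minima at the two ends of the path, in electronic energy at ωB97M-V/def2-TZVP//B3LYP-D3(BJ)/ma-def2-SVP (with p functions on hydrogen) in a conductor-like polarizable continuum model of acetonitrile.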